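Take the step `COC(=O)O[C:6](=[CH2:5])[CH2:7][CH2:3][C:4](OC(=O)OC)=[CH2:9]>>COC(=O)O[C:6]([CH2:5][CH2:9][C:4](OC(=O)OC)=[CH2:3])=[CH2:7]`: you have to make C5-C9 and break C7-C3. What else changes along the chain of atoms? C5-C6 drops to a single bond and C4-C9 drops to a single bond, while C6-C7 rises to a double bond and C3-C4 rises to a double bond. C4 and C6 each carry the same carbonate group, on both sides of the arrow. The step drawn here, read from left to right, is a Cope rearrangement. The molecules on the two sides of this step are the same, though atoms have changed places: the step is degenerate.

What do the reacting atoms look like at the saddle point? They form a ring of six atoms there, in the shape of a chair. That saddle point and the minima on both sides were optimised at B3LYP-D3(BJ)/def2-SVP, and each further level you meet here is a single point on those geometries. So you have two open questions: how high is the barrier, and how far does the number differ from level to level?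

Before any energy, fix the ground rules: the setting, unless another is named: electronic energy, B3LYP-D3(BJ)/def2-SVP, the gas phase, with a barrier measured from the reactant at its lowest located minimum. How high, then? The climb comes out as a 36.6 kcal/mol barrier in electronic energy above the reactant at its lowest located minimum at B3LYP-D3(BJ)/def2-SVP in the gas phase, and beside it stands a reaction energy of 0.0 kcal/mol in electronic energy between the reactant and the product, each at its lowest located minimum at B3LYP-D3(BJ)/def2-SVP in the gas phase.

Now keep the same functional and change the basis set. There you get a 35.4 kcal/mol barrier in electronic energy above the reactant at its lowest located minimum at B3LYP-D3(BJ)/def2-TZVP//B3LYP-D3(BJ)/def2-SVP in the gas phase, with a reaction energy of 0.0 kcal/mol in electronic energy between the reactant and the product, each at its lowest located minimum at B3LYP-D3(BJ)/def2-TZVP//B3LYP-D3(BJ)/def2-SVP in the gas phase. What is the shift? With B3LYP-D3(BJ)/def2-SVP as the reference, B3LYP-D3(BJ)/def2-TZVP//B3LYP-D3(BJ)/def2-SVP gives a barrier, counted from the reactant at its lowest located minimum, that is 1.2 kcal/mol lower, in electronic energy in the gas phase.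

Next, turn to a second functional, back on the basis set you started from. This level yields a 36.9 kcal/mol barrier in electronic energy above the reactant at its lowest located minimum at PBE0-D3(BJ)/def2-SVP//B3LYP-D3(BJ)/def2-SVP in the gas phase, with a reaction energy of 0.0 kcal/mol in electronic energy between the reactant and the product, each at its lowest located minimum at PBE0-D3(BJ)/def2-SVP//B3LYP-D3(BJ)/def2-SVP in the gas phase. And the shift here? With B3LYP-D3(BJ)/def2-SVP as the reference, PBE0-D3(BJ)/def2-SVP//B3LYP-D3(BJ)/def2-SVP moves the barrier, counted from the reactant at its lowest located minimum, by no more than 0.3 kcal/mol, in electronic energy in the gas phase: the two values count as about the same.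

Give that second functional the other basis set, and you reach a 35.4 kcal/mol barrier in electronic energy above the reactant at its lowest located minimum at PBE0-D3(BJ)/def2-TZVP//B3LYP-D3(BJ)/def2-SVP in the gas phase, with a reaction energy of 0.0 kcal/mol in electronic energy between the reactant and the product, each at its lowest located minimum at PBE0-D3(BJ)/def2-TZVP//B3LYP-D3(BJ)/def2-SVP in the gas phase. How does that compare with your reference? With B3LYP-D3(BJ)/def2-SVP as the reference, PBE0-D3(BJ)/def2-TZVP//B3LYP-D3(BJ)/def2-SVP gives a barrier, counted from the reactant at its lowest located minimum, that is 1.2 kcal/mol lower, in electronic energy in the gas phase.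

Two levels remain. The next one brings a 38.6 kcal/mol barrier in electronic energy above the reactant at its lowest located minimum at M06-2X/6-31G(d)//B3LYP-D3(BJ)/def2-SVP in the gas phase, along with a reaction energy of 0.0 kcal/mol in electronic energy between the reactant and the product, each at its lowest located minimum at M06-2X/6-31G(d)//B3LYP-D3(BJ)/def2-SVP in the gas phase. Its shift? With B3LYP-D3(BJ)/def2-SVP as the reference, M06-2X/6-31G(d)//B3LYP-D3(BJ)/def2-SVP gives a barrier, counted from the reactant at its lowest located minimum, that is 2.0 kcal/mol higher, in electronic energy in the gas phase.

The last level brings a 41.3 kcal/mol barrier in electronic energy above the reactant at its lowest located minimum at ωB97X-D/def2-SVP//B3LYP-D3(BJ)/def2-SVP in the gas phase, along with a reaction energy of 0.0 kcal/mol in electronic energy between the reactant and the product, each at its lowest located minimum at ωB97X-D/def2-SVP//B3LYP-D3(BJ)/def2-SVP in the gas phase. And its shift? With B3LYP-D3(BJ)/def2-SVP as the reference, ωB97X-D/def2-SVP//B3LYP-D3(BJ)/def2-SVP gives a barrier, counted from the reactant at its lowest located minimum, that is 4.7 kcal/mol higher, in electronic energy in the gas phase.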